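The first thought of a forecaster shown only the structures should go to which atoms the drawing joins. The reaction as drawn is `C[c:7]1[n:9][cH:10][cH:6][n:3][n:8]1.CS[CH:11]=[CH2:1]>>CS[C@H:11]1[C@H:6]2[CH:10]=[N:9][C@:7](C)([N:8]=[N:3]2)[CH2:1]1`. As drawn, from left to right, this step is a Diels-Alder reaction of an azine with an alkene. Partner A is `C[c:7]1[n:9][cH:10][cH:6][n:3][n:8]1`, which bears N3, C6, C7, N8, N9 and C10, and partner B is `[CH2:1]=[CH:11]SC`, which bears C1 and C11. Partner A is a six-membered ring with three nitrogen atoms and one methyl group. The methyl group stands on C7, and C7 lies between N8 and N9. In partner B the sulfur stands on C11, and C1 is the terminal methylene. C7-C1 and C6-C11 are the two bonds that form.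

The forecaster reasoned that the ring would serve as the four-atom partner through its termini C7 and C6, with C11 and C1 as the two-carbon partner. It reasoned that the three nitrogens would pull density out of the ring. It reasoned that the sulfur lone pair would push density toward C1. The forecaster concluded that the occupied orbital of the alkene should meet the empty orbital of the azine. The forecaster expected the largest coefficient of that occupied orbital on C1, and it mistook C7 for the most electrophilic ring carbon because N8 and N9 flanked it, though in such a triazine that is usually C10, which is not a terminus. On the forecaster's premise, the best overlap should develop between C7 and C1, and C6-C11 should remain the lagging contact. The forecaster assumed that the methyl group on C7 would dampen that electrophilicity a little, but it judged that the flanking nitrogens would outweigh the methyl group. Sulfur should stabilise partial positive character on C11, and that stabilisation should let C6-C11 stay long. The forecaster pictured a strongly asynchronous geometry, with C7-C1 the short contact and C6-C11 the long one. The forecaster concluded that the transition state should be early, since one bond would have barely begun. The forecaster expected the methyl group to weigh on the barrier through the weakened electrophilicity of the ring.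

The separated partners come next. The calculation places the HOMO of partner A at -6.4 eV at B3LYP-D3(BJ)/def2-SVP and the LUMO of partner A at -2.1 eV at B3LYP-D3(BJ)/def2-SVP. Beside them stand the HOMO of partner B at -5.9 eV at B3LYP-D3(BJ)/def2-SVP and the LUMO of partner B at 0.3 eV at B3LYP-D3(BJ)/def2-SVP. Across the two molecules, the gap from the HOMO of partner A to the LUMO of partner B at B3LYP-D3(BJ)/def2-SVP, 6.7 eV, is larger than the gap from the HOMO of partner B to the LUMO of partner A at B3LYP-D3(BJ)/def2-SVP, 3.8 eV.

Energies enter at this point, and their convention needs stating. The level is ωB97M-V/def2-TZVP//B3LYP-D3(BJ)/def2-SVP in the gas phase and the energies are given in free energy (low modes after Grimme, 1 atm), unless something else is named; a barrier is counted from the complex of the two partners. The path has a single stage. The calculation gives a barrier in free energy (low modes after Grimme, 1 atm) above the complex of the two partners at ωB97M-V/def2-TZVP//B3LYP-D3(BJ)/def2-SVP in the gas phase that comes to 29.9 kcal/mol. The blind forecast of 23.0 kcal/mol for the barrier in free energy (low modes after Grimme, 1 atm) above the complex of the two partners at ωB97M-V/def2-TZVP//B3LYP-D3(BJ)/def2-SVP in the gas phase came out 6.9 kcal/mol too low. The step as a whole carries a reaction energy of -4.6 kcal/mol in free energy (low modes after Grimme, 1 atm) between the minima at the two ends of the path at ωB97M-V/def2-TZVP//B3LYP-D3(BJ)/def2-SVP in the gas phase.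

Geometry is the next question, beginning with the contact at the methyl-bearing ring atom. The optimised structure has a C7-C1 distance of 2.00 Å at the transition state. The forecast of 2.05 Å for C7-C1 came out 0.05 Å too long, which counts as a hit. The path closes this contact at a C7-C1 distance of 1.56 Å at the product end of the path.

The other contact joins the sulfur-bearing carbon to the ring. The calculation has a C6-C11 distance of 2.23 Å at the transition state. The forecast of 2.70 Å for C6-C11 came out 0.47 Å too long. That contact finishes with a C6-C11 distance of 1.56 Å at the product end of the path.

How far the bonding has moved is a question for the bond orders. Bond orders are Wiberg bond orders in the IAO basis and charges are IAO charges, at B3LYP-D3(BJ)/def2-SVP. In the ring, the calculation has a bond order of 1.64 for N8-N3 at the transition state, a bond order of 1.15 for C7-N8 and a bond order of 1.26 for N3-C6. On the other side of the ring stand a bond order of 1.19 for C7-N9, a bond order of 1.20 for C10-C6 and a bond order of 1.64 for N9-C10. Partner B contributes a bond order of 1.41 for C1-C11. The two new bonds carry a bond order of 0.48 for C7-C1 and a bond order of 0.35 for C6-C11. C7-C1 has covered 51% of the way to its product bond order, and C6-C11 has covered 37% of the way to its product bond order. The two forming bonds have made 44% of their change in bond order on average. The blind forecast that the transition state would be early does not hold: the transition state is central.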